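In `C[C:5](Cl)=[C:4]=O.CC(C)[CH:8]=[C:1]=O>>CC(C)[C@H:8]1[C:4](=O)[C@@:5](C)(Cl)[C:1]1=O`, the new bonds C5-C1 and C4-C8 have to form, and C5-C4 and C8-C1 each drop to a single bond. As drawn, from left to right, this step is a [2+2] cycloaddition of two ketenes to a cyclobutane-1,3-dione. One ketene, `C[C:5](Cl)=[C:4]=O`, carries a methyl group and a chlorine atom on C5; C5 is double-bonded to C4, and C4 is double-bonded to oxygen. The other ketene, `CC(C)[CH:8]=[C:1]=O`, has a chain of C8, C1 and oxygen joined by two double bonds, and its C8 carries one hydrogen and an isopropyl group. Both molecules are neutral, and neither contains a ring. C4 and C1 are the central carbons of the two ketenes, each bonded to oxygen and to one further carbon, while C5 and C8 are the substituted carbons. The pairing as drawn crosses between the two molecules: each new bond joins the central carbon of one ketene to the substituted carbon of the other. The double bonds that give way are the carbon-carbon ones, and each of the two carbon-oxygen double bonds is drawn on both sides of the arrow. No bond to chlorine, to hydrogen, to the methyl group or to the isopropyl group changes. No atom leaves, and the product contains every atom of both ketenes. New in the product is a four-membered ring of carbon atoms, in which C4 and C1 are ketone carbons that are not bonded to each other, linked on one side by C5 and on the other by C8. C5 now bears the methyl group, the chlorine atom and two ring carbons, and C8 bears its hydrogen, the isopropyl group and two ring carbons; each is drawn with a defined configuration. B3LYP-D3(BJ)/def2-SVP for energies, geometries and harmonic frequencies alike, ideal gases at 298.15 K and 1 atm each; in this class two molecules meet at the saddle point, and barriers count from the separated molecules. Added here are the changes in zero-point energy and thermal enthalpy and the entropy term, which is minus the temperature times the change in entropy. The barrier goes from 14.9 kcal/mol in electronic energy to 27.9 kcal/mol in free energy: by +13.0 kcal/mol. The entropy term alone comes to +12.6 kcal/mol: at the saddle point two molecules move as one unit, and free motion has turned into vibration. 99 reactions of the class are counted: their median correction is +13.8 kcal/mol, and four of five run from +12.9 kcal/mol to +14.7 kcal/mol; here it lies inside that range. For a further reaction of the class: its electronic barrier plus 13.8 kcal/mol, margin 0.9 kcal/mol: enough in at least four of five counted reactions. 14.9 kcal/mol plus 13.8 kcal/mol makes 28.7 kcal/mol; computed: 27.9 kcal/mol; the gap, 0.8 kcal/mol, lies inside the margin.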